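We put the step on the board and begin with its bonds: `COc1ccc([N+:2](=[CH2:5])[C-:1](C#N)[C:3](C)=[O:7])cc1>>COc1ccc([N:2]2[CH2:5][O:7][C:3](C)=[C:1]2C#N)cc1`. C5-O7 is the new bond. N2-C5 drops to a single bond and C3-O7 drops to a single bond, while C1-C3 rises to a double bond. The product carries a five-membered ring. The cyano group stays on C1, the methyl group on C3 and the methoxyphenyl group on N2.

As drawn, from left to right, this step is a ring closure of an acyl azomethine ylide to a 4-oxazoline.

How high is the saddle point between these two ends? Which kind of energy do we mean when we quote it? How far does the number move when the level changes on the same geometries, and how far when a continuum solvent comes in? Where does the step end up?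

We agree on the terms: unless the sentence names something else, read every energy as electronic energy at ωB97M-V/def2-TZVP on geometries from B3LYP-D3(BJ)/def2-SVP in the gas phase and every barrier as measured from the reactant at its lowest located minimum. On those terms, the calculation finds a 5.3 kcal/mol barrier at ωB97M-V/def2-TZVP//B3LYP-D3(BJ)/def2-SVP in the gas phase, in electronic energy, above the reactant at its lowest located minimum.

Now we go through the kinds of energy, one at a time, starting from that bare electronic value. With zero-point energy in, we write down a 5.6 kcal/mol barrier at ωB97M-V/def2-TZVP//B3LYP-D3(BJ)/def2-SVP in the gas phase, in electronic energy with zero-point energy, above the reactant at its lowest located minimum. Enthalpy comes next, and the calculation has a 5.0 kcal/mol barrier at ωB97M-V/def2-TZVP//B3LYP-D3(BJ)/def2-SVP in the gas phase, in enthalpy, above the reactant at its lowest located minimum. For free energy with harmonic modes we get a 6.5 kcal/mol barrier at ωB97M-V/def2-TZVP//B3LYP-D3(BJ)/def2-SVP in the gas phase, in free energy (harmonic, 1 atm), above the reactant at its lowest located minimum. The treatment of the low modes enters next, with a 6.1 kcal/mol barrier at ωB97M-V/def2-TZVP//B3LYP-D3(BJ)/def2-SVP in the gas phase, in free energy (low modes after Grimme, 1 atm), above the reactant at its lowest located minimum. The standard state of a free energy for a dissolved species is the reference concentration at which that species is taken to be present. At the molar standard state the harmonic free energy comes to a 6.5 kcal/mol barrier at ωB97M-V/def2-TZVP//B3LYP-D3(BJ)/def2-SVP in the gas phase, in free energy (harmonic, 1 M), above the reactant at its lowest located minimum. The low-mode treatment at that standard state gives a 6.1 kcal/mol barrier at ωB97M-V/def2-TZVP//B3LYP-D3(BJ)/def2-SVP in the gas phase, in free energy (low modes after Grimme, 1 M), above the reactant at its lowest located minimum.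

Now we hold the geometries still and change only the level. One set of structures, the saddle point and the minima on both sides as optimised at B3LYP-D3(BJ)/def2-SVP, gives a barrier in electronic energy above the reactant at its lowest located minimum in the gas phase of 6.8 kcal/mol at B3LYP-D3(BJ)/def2-SVP, 7.4 kcal/mol at M06-2X/def2-TZVP, 5.4 kcal/mol at PBE0-D3(BJ)/def2-SVP, 6.3 kcal/mol at ωB97X-D/def2-TZVP and 5.3 kcal/mol at ωB97M-V/def2-TZVP. We set each value against the level that made the geometries. First, going from B3LYP-D3(BJ)/def2-SVP to M06-2X/def2-TZVP//B3LYP-D3(BJ)/def2-SVP, in electronic energy in the gas phase, moves the barrier, counted from the reactant at its lowest located minimum, by 0.6 kcal/mol: the two values count as about the same. Then, going from B3LYP-D3(BJ)/def2-SVP to PBE0-D3(BJ)/def2-SVP//B3LYP-D3(BJ)/def2-SVP, in electronic energy in the gas phase, lowers the barrier, counted from the reactant at its lowest located minimum, by 1.4 kcal/mol. And going from B3LYP-D3(BJ)/def2-SVP to ωB97X-D/def2-TZVP//B3LYP-D3(BJ)/def2-SVP, in electronic energy in the gas phase, moves the barrier, counted from the reactant at its lowest located minimum, by 0.5 kcal/mol: the two values count as about the same.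

Last come the continuum solvents. We start with one solvent in two models: the barrier, counted from the reactant at its lowest located minimum, moves by 0.4 kcal/mol on the way from the gas phase into a conductor-like polarizable continuum model of acetonitrile, at B3LYP-D3(BJ)/def2-SVP, in electronic energy: the two values count as about the same. Its second model comes next: the barrier, counted from the reactant at its lowest located minimum, moves by 0.3 kcal/mol on the way from the gas phase into the SMD (solvation model based on density) continuum model of acetonitrile, at B3LYP-D3(BJ)/def2-SVP, in electronic energy: the two values count as about the same. The other solvent comes the same way: the barrier, counted from the reactant at its lowest located minimum, moves by 0.2 kcal/mol on the way from the gas phase into a conductor-like polarizable continuum model of toluene, at B3LYP-D3(BJ)/def2-SVP, in electronic energy: the two values count as about the same. Its second model closes the row: the barrier, counted from the reactant at its lowest located minimum, moves by 0.3 kcal/mol on the way from the gas phase into the SMD (solvation model based on density) continuum model of toluene, at B3LYP-D3(BJ)/def2-SVP, in electronic energy: the two values count as about the same.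

The step shows a reaction energy of -6.3 kcal/mol at B3LYP-D3(BJ)/def2-SVP in the gas phase, in electronic energy, between the minima at the two ends of the path. The step also has a reaction energy of -11.7 kcal/mol at ωB97M-V/def2-TZVP//B3LYP-D3(BJ)/def2-SVP in the gas phase, in electronic energy, between the minima at the two ends of the path.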